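The bonds to be made and broken can all be read from the labelled reaction: `C[n:8]1[n:6][c:3](-c2cccc(Cl)c2)[o:5][c:2]1=O>>C[N-:8][N+:6]#[C:3]c1cccc(Cl)c1.O=[C:2]=[O:5]`. The step drawn here, read from left to right, is a loss of carbon dioxide from a 1,3,4-oxadiazol-2(3H)-one to a nitrile imine.

The reactant is a five-membered ring of two carbons, two nitrogens and one oxygen. Going round it by label, N8 is joined to N6, N6 to C3, C3 to O5, O5 to C2, and C2 back to N8. C2 is the carbonyl carbon, and it carries an oxygen outside the ring through a double bond. N8 carries a methyl group and no hydrogen. C3 carries a phenyl ring with a chlorine at a meta position. N6 has nothing on it beyond its two ring neighbours, and it is drawn with a double bond to C3.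

Two ring bonds break: C3-O5 and N8-C2. Cutting them divides the ring into two fragments, one holding C2 and O5, the other holding C3, N6 and N8. In the smaller fragment, C2-O5 rises to a double bond. C2 now has a double bond to each of its two oxygens, and that fragment is carbon dioxide. In the larger fragment, N6 and N8 remain joined in an open chain, and C3-N6 is now a triple bond. C3 bears the chlorophenyl ring as its one other substituent. N6 carries a formal positive charge, and N8 carries a formal negative charge and keeps its methyl group.

Gas phase, electronic energies, barriers from the reactant at its lowest located minimum; the geometries come from B3LYP-D3(BJ)/def2-SVP. This step's barrier is 55.4 kcal/mol at B3LYP-D3(BJ)/def2-SVP and 52.8 kcal/mol at B3LYP-D3(BJ)/def2-TZVP: it moves by -2.6 kcal/mol. Eight of ten of the 54 steps of its class computed alike show a move between -3.3 kcal/mol and -2.5 kcal/mol, with a median of -2.6 kcal/mol: this step lies inside that span. For a next step of this class computed alike: add the class's median to the barrier at B3LYP-D3(BJ)/def2-SVP and allow for 0.7 kcal/mol: in eight of ten or more of these steps the sum lay that near the barrier at B3LYP-D3(BJ)/def2-TZVP. For this step the sum is 52.8 kcal/mol and the barrier at B3LYP-D3(BJ)/def2-TZVP 52.8 kcal/mol: 0.0 kcal/mol apart, within the allowance; without the median added the miss is 2.6 kcal/mol; this step is one of the 54 steps counted. This step's barrier is better taken from ωB97M-V/def2-TZVP, which on the same geometries gives 62.0 kcal/mol.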